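Let us begin at the reactant end of the path, before any bond has started to change. Here is the step as drawn, and I want you to read it from left to right: `C[N+:6]([CH-:4][C:3](CC#N)=[CH2:9])=[CH2:8]>>C[N:6]1[CH:4]=[C:3](CC#N)[CH2:9][CH2:8]1`. The step drawn here, read from left to right, is a 1,5-electrocyclisation of a C-vinyl azomethine ylide.

What do you see on the left? N6 carries the positive charge, a methyl group, a single bond to C4 and a double bond to the methylene carbon C8. C4 carries the negative charge and one hydrogen, and it is joined to C3. C3 holds a methylene group bearing the cyano group, and a double bond to the terminal methylene carbon C9. Trace the chain and you get C8, N6, C4, C3, C9, open, with a methylene carbon at each end.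

And on the right? The molecule there holds a five-membered ring and no formal charges. Walk round it and you pass N6, C4, C3, C9, C8, and back to N6. What must change to get there? C8-C9 forms, and that is the one new bond. C4-C3 rises to a double bond. N6-C8 drops to a single bond. C3-C9 drops to a single bond. The methyl group on N6 and the side chain on C3 are drawn alike on both sides.

Now you need two conventions for the walk along the path. Barriers are counted from the minimum at the reactant end of the path; unless something else is named they are given in electronic energy, in the gas phase, at B3LYP-D3(BJ)/def2-SVP. The bond orders are of Wiberg's kind, in the IAO basis.

Keep your eye on C8-C9, the new bond. At 26% of the stretch of the path in which the bonds change the electronic energy at B3LYP-D3(BJ)/def2-SVP in the gas phase is 10.8 kcal/mol above the minimum at the reactant end of the path, with C8-C9 at 2.58 Å (bond order 0.34).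

Where does the transition state lie? The transition state lies at 35% of the stretch of the path in which the bonds change. How high is it? The calculation gives a barrier of 11.5 kcal/mol in electronic energy above the minimum at the reactant end of the path at B3LYP-D3(BJ)/def2-SVP in the gas phase and a barrier of 11.0 kcal/mol in electronic energy above the minimum at the reactant end of the path at ωB97M-V/def2-TZVP//B3LYP-D3(BJ)/def2-SVP in the gas phase. Is that transition state early or late? Judged by how far the bond change has come at the transition state, 32% (under 40% early, over 60% late), the transition state is early; the per cent of the stretch says where it lies on the way, which is another measure. Along the path the bonds change in one stage.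

At what point is C8-C9 half changed? C8-C9 is half changed at 49% of the stretch of the path in which the bonds change. Now return to the same pair, C8 and C9. At 51% of the stretch of the path in which the bonds change the electronic energy at B3LYP-D3(BJ)/def2-SVP in the gas phase is 8.9 kcal/mol above the minimum at the reactant end of the path, with C8-C9 at 2.29 Å (bond order 0.62). At 51% of that stretch the path is not yet at its end: the energy there lies 47.5 kcal/mol above the minimum at the product end of the path. For the step as a whole, the calculation finds a reaction energy of -38.6 kcal/mol in electronic energy between the minima at the two ends of the path at B3LYP-D3(BJ)/def2-SVP in the gas phase.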